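What did the forecaster have in front of it? Two drawn molecules, the list of bonds that change, the method and the medium. No energy, no length, no bond order. I start from the same place.

I name the players before anything else: partner A is `[CH2:9]=[CH:5]/[CH:6]=[CH:1]/C(F)(F)F`, which bears C1, C5, C6 and C9, and partner B is `O=C/[CH:2]=[CH:4]/Cl`, which bears C2 and C4. I read the labels next. C1 bears the trifluoromethyl group. C9 is the plain methylene end of the same chain. On the other molecule, C2 bears the aldehyde group and C4 bears the chlorine. Two bonds form, C9-C4 and C1-C2. The product is a six-membered carbon ring with one double bond left in it. In the drawings C5-C6 rises to a double bond, while C9-C5, C6-C1 and C2-C4 drop to single bonds. The path in question is the exo one, with the aldehyde carbonyl group s-cis to the C2-C4 double bond.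

Now the forecast, step by step. The forecaster reasoned that the aldehyde group and the chlorine pull electrons out of the alkene of one molecule. It reasoned that the trifluoromethyl group does the same to the other molecule. With both sides depleted, the interaction between them should be weak. The forecaster expected a price for joining two molecules into one on top of that, and it guessed its barrier from these two thoughts.

Then the two lengths. The forecaster thought that the chlorine-bearing carbon would be the site that takes electrons. It thought that the unsubstituted methylene end would be the readier end to give them. The bond between these two atoms should therefore be the shorter one at the saddle point. The other bond joins two substituted carbons, and the forecaster expected it to stay longer. Finally, the forecaster judged that partial bonds of that kind, with little charge moving across, should put the saddle point midway along the way.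

That is the whole forecast. I turn to the calculation and begin with geometry. The reacting atoms form a ring of six atoms at the saddle point. I take the methylene end. The optimised structure has C9-C4 at 2.08 Å at the transition state. The forecast of 2.15 Å for C9-C4 is 0.07 Å longer than the calculated value and counts as a hit. I go on to the substituted end, where I find C1-C2 at 2.44 Å. On this second distance, the forecast of 2.45 Å for C1-C2 is 0.01 Å longer than the calculated value and counts as a hit. The motion across the saddle point carries a single imaginary frequency of 464i cm-1, and C9-C4 makes up 74% of the stretching of the two forming bonds in the imaginary mode.

Next I need the height of the climb, and a convention must stand in front of it. For everything that follows, the level is B3LYP-D3(BJ)/def2-TZVP//B3LYP-D3(BJ)/def2-SVP in the gas phase and the energies are given in free energy (low modes after Grimme, 1 M), unless something else is named; a barrier is counted from the separated molecules. The computed climb comes out as a barrier of 31.5 kcal/mol in free energy (low modes after Grimme, 1 M) above the separated molecules at B3LYP-D3(BJ)/def2-TZVP//B3LYP-D3(BJ)/def2-SVP in the gas phase. As to that height, the blind forecast of 29.5 kcal/mol for the barrier in free energy (low modes after Grimme, 1 M) above the separated molecules at B3LYP-D3(BJ)/def2-TZVP//B3LYP-D3(BJ)/def2-SVP in the gas phase lies 2.0 kcal/mol under the calculated value and counts as a hit. The other side of the profile shows a reaction energy in free energy (low modes after Grimme, 1 M) between the separate, relaxed molecules of the two sides at B3LYP-D3(BJ)/def2-TZVP//B3LYP-D3(BJ)/def2-SVP in the gas phase that comes to -17.8 kcal/mol.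

One question is left. How far along is the saddle point? I need bond orders for that, and a definition of them: charges are IAO charges and bond orders are Wiberg bond orders in the IAO basis, at B3LYP-D3(BJ)/def2-SVP. At the methylene end, C9-C4 has covered 44% of the way to its product bond order at the transition state. At the substituted end, C1-C2 has covered 28% of the way to its product bond order. Over both, the two forming bonds have made 36% of their change in bond order on average. The transfer between the molecules is also on hand: partner A has given up 0.09 e of charge at the transition state. Where the saddle point lies: the blind forecast that the transition state would be central does not hold: the saddle point is early. For steps of this kind the more reliable ωB97M-V/def2-TZVP puts the reaction energy about 10 kcal/mol lower than B3LYP-D3(BJ)/def2-TZVP does, which would make it about -28 kcal/mol in free energy for this step.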